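Bonds to make and break, reading `CC[C@:5]1(c2ccc(F)cc2)[CH2:6][C:3](=O)[O:7]1>>CC[C:5](c1ccc(F)cc1)=[CH2:6].O=[C:3]=[O:7]`: C6-C3 and C5-O7 break, and the making happens on two links already present, C6-C5 and O7-C3, each of which rises to a double bond. The step drawn here, read from left to right, is a loss of carbon dioxide from a beta-lactone ([2+2] cycloreversion to an alkene).

The reactant is a four-membered ring of three carbons and one oxygen, with a carbonyl oxygen outside the ring on one of those carbons. C3 is that carbonyl carbon, bonded to C6 and O7. C6 is a methylene between C3 and C5. C5 is bonded to O7 and C6, bears an ethyl group and a para-fluorophenyl ring, and is drawn with a defined configuration. The product side has two molecules. One is carbon dioxide, made up of C3, O7 and the carbonyl oxygen, with C3 double-bonded to each oxygen. The other is an alkene with C5 and C6 as its double-bond carbons: C5 holds the ethyl group and the para-fluorophenyl ring, and C6 is a terminal methylene with two hydrogens. In the alkene, C5 is drawn without a configuration.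

One set of geometries, optimised at B3LYP-D3(BJ)/def2-SVP, serves both levels; electronic energies in the gas phase are used throughout; reaction energies are differences between the separate, relaxed molecules of the two sides. At B3LYP/def2-SVP this step's reaction energy is -11.7 kcal/mol; at B3LYP-D3(BJ)/def2-SVP it is -7.4 kcal/mol, a shift of +4.3 kcal/mol. Among the 172 steps counted for this class, the median shift is +4.2 kcal/mol, with eight of ten between +3.4 kcal/mol and +4.8 kcal/mol; among those counted, this step lies inside that span. For a further step of this class, the class's rule gives its reaction energy at B3LYP-D3(BJ)/def2-SVP as the one at B3LYP/def2-SVP plus 4.2 kcal/mol; the margin is 0.8 kcal/mol, that span's farthest reach from its median; it is the shift's spread that the margin measures: how near either level comes to the true value is another matter. Applied to this step, the rule turns -11.7 kcal/mol into -7.5 kcal/mol (plus 4.2 kcal/mol), where B3LYP-D3(BJ)/def2-SVP gives -7.4 kcal/mol, a gap of 0.1 kcal/mol, inside the margin.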